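In `[cH:6]1[cH:11][n:4][n:5][cH:8][n:3]1.CC(C)/[CH:9]=[CH:10]/C>>CC(C)[C@@H:9]1[C@@H:11]2[CH:6]=[N:3][C@@H:8]([N:5]=[N:4]2)[C@H:10]1C`, the alkene carbon C9 bears an isopropyl group and C10 bears a methyl group, and these two groups stand trans across the double bond. Each of the two alkene carbons also keeps one hydrogen. The ring as drawn has six atoms, three of them nitrogen. In that ring C8 lies between N5 and N3, while C11 has N4 on one side and C6 on the other. Two bonds form, C11-C9 and C8-C10, and they close a bicyclic skeleton with N4 and N5 as a bridge between C11 and C8. In the drawn adduct C9-C10 drops to a single bond, N4-N5 rises to a double bond, and C6-N3 rises to a double bond.

The step drawn here, read from left to right, is a Diels-Alder reaction of an azine with an alkene.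

The forecaster reasoned that two flanking nitrogens would make C8 the most electrophilic end of the diene. It reasoned that C10 would pair with C8 because C10 carried the smaller substituent. The forecaster concluded that C8-C10 would change before C11-C9. A single stage was also expected, with no intermediate on the path. The forecaster judged that an unactivated alkene would be a sluggish partner. It argued that the two alkyl groups would add to the cost. The barrier was expected to carry both burdens. The forecaster pictured a central transition state with real bond formation in progress.

Unless the sentence names something else, read every energy as electronic energy at B3LYP-D3(BJ)/def2-SVP in the gas phase and every barrier as measured from the complex of the two partners. By bond order is meant the Wiberg bond order in the IAO basis.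

Where does the transition state lie? The transition state lies at 54% of the stretch of the path in which the bonds change. For C11-C9 and C8-C10, at 54% of the stretch of the path in which the bonds change, the electronic energy at B3LYP-D3(BJ)/def2-SVP in the gas phase is 22.8 kcal/mol above the complex of the two partners, with C11-C9 at 2.18 Å (bond order 0.38), C8-C10 at 2.12 Å (0.40). The blind forecast that the transition state would be central holds: judged by how far the bond changes have come at the transition state, 42% on average (under 40% early, over 60% late), the transition state is central; the per cent of the stretch says where it lies on the way, which is another measure. As for the form of the path, the blind forecast that the path would run in one stage holds: the path has a single stage.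

And do the two new bonds change together or one after the other? C8-C10 and C11-C9 are about equally far along at the transition state. Bond by bond, C8-C10 reaches half of its change at 59% of the stretch of the path in which the bonds change, and C11-C9 reaches half of its change at 60% of that stretch. On the sequence, the blind forecast that C8-C10 would change before C11-C9 along the path stays open: the calculation does not settle it.

How high is the barrier? Computed, the climb comes out as a barrier of 24.7 kcal/mol above the complex of the two partners, in electronic energy at ωB97M-V/def2-TZVP//B3LYP-D3(BJ)/def2-SVP in the gas phase. Beside it stands a barrier of 22.8 kcal/mol above the complex of the two partners, in electronic energy at B3LYP-D3(BJ)/def2-SVP in the gas phase. The blind forecast of 28.0 kcal/mol for the barrier in electronic energy above the complex of the two partners at B3LYP-D3(BJ)/def2-SVP in the gas phase turned out 5.2 kcal/mol too high.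

For the same two bonds C11-C9 and C8-C10, at 98% of the stretch of the path in which the bonds change, the electronic energy at B3LYP-D3(BJ)/def2-SVP in the gas phase is 1.6 kcal/mol below the complex of the two partners, with C11-C9 at 1.72 Å (bond order 0.87), C8-C10 at 1.65 Å (0.89). At 98% of that stretch the path is not yet at its end: the energy there lies 7.7 kcal/mol above the minimum at the product end of the path. The calculation gives a -9.3 kcal/mol reaction energy between the minima at the two ends of the path, in electronic energy at B3LYP-D3(BJ)/def2-SVP in the gas phase. On the same geometries the more reliable ωB97M-V/def2-TZVP gives this step a reaction energy of -15.3 kcal/mol.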